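`c1cc(/[CH:3]=[CH:6]\[CH2:4][O:9][C:5]#[N:8])co1>>c1cc([C@@H:3]([N:8]=[C:5]=[O:9])[CH:6]=[CH2:4])co1`

`C1CCC(/[CH:3]=[CH:6]\[CH2:4][O:9][C:5]#[N:8])C1>>C1CCC([C@@H:3]([N:8]=[C:5]=[O:9])[CH:6]=[CH2:4])C1`

The pair shown is made of two reactions of a single class: from left to right as drawn, a [3,3]-sigmatropic rearrangement of an allylic cyanate or thiocyanate to an isocyanate or isothiocyanate each time.

One group is swapped between the two reactions: the 3-furyl member has a 3-furyl ring on C3, and the cyclopentyl member has a cyclopentyl ring there. On the left-hand side of each reaction stands the allylic cyanate, a chain running C3, C6, C4, with O9 on C4, the cyano carbon C5 on O9, and N8 at the end of the cyano group. On the right-hand side stands the isocyanate, with the chain N8, C5, O9 hanging from C3 through nitrogen, and C6 and C4 making up a vinyl group on C3. For both members, the new bond on the right-hand side is N8-C3, which forms, and the bond that is gone is O9-C4, which breaks. In the drawings, C4-C6 rises to a double bond and C6-C3 drops to a single bond. At the other end of the chain, C5-O9 rises to a double bond and N8-C5 drops from a triple to a double bond. The swapped group sits directly on C3 on both sides, on an atom whose bonds change: on the left-hand side C3 is a doubly bonded carbon, and on the right-hand side it holds the group, N8, C6 and one hydrogen.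

Only the level changes; the reaction energies stay electronic and in the gas phase; reactants and products keep the structures optimised at B3LYP-D3(BJ)/def2-SVP, at whichever level their energy is computed; either member's reaction energy is a difference between the reactant and the product, each at its lowest located minimum: right-hand side less left-hand side; which member has the lower, that is the more negative, reaction energy is said only for differences above 1.0 kcal/mol.

At M06-2X/def2-TZVP, -22.6 kcal/mol is computed as the reaction energy of the 3-furyl member, -25.9 kcal/mol as that of the cyclopentyl member; the difference comes to 3.3 kcal/mol, and the lower value belongs to the cyclopentyl member.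

The 3-furyl member has a reaction energy of -24.6 kcal/mol at ωB97M-V/def2-TZVP, the cyclopentyl member one of -27.0 kcal/mol; the two differ by 2.4 kcal/mol, with the cyclopentyl member the lower.

Run the cyclopentyl member's reaction forwards and the 3-furyl member's backwards, on paper: the energy of that exchange is the cyclopentyl member's reaction energy less the 3-furyl member's.

The shifts from M06-2X/def2-TZVP to ωB97M-V/def2-TZVP are -2.0 kcal/mol (the 3-furyl member) and -1.1 kcal/mol (the cyclopentyl member): the difference goes from -3.3 kcal/mol to -2.4 kcal/mol, a change of 0.9 kcal/mol.

Within the class (206 counted pairs from 148 reactions), a pair's difference changes by a median of 0.4 kcal/mol, against 1.7 kcal/mol for a reaction energy alone, both as sizes; in eight pairs out of ten the change is 0.7 kcal/mol or less; of 148 pairs with a lower member at M06-2X/def2-TZVP, that member is still the lower at ωB97M-V/def2-TZVP in 142, the other one in none, and the call is too close in 6; this pair was itself counted.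

Looking ahead to the next pair of this class, the difference at M06-2X/def2-TZVP is kept as the estimate at ωB97M-V/def2-TZVP, with 0.7 kcal/mol either way covering eight cases out of ten; the ranking is kept in 142 of 148 ranked pairs; for a single reaction energy the median shift is 1.7 kcal/mol, two times the difference's 0.4 kcal/mol or more; what is measured is the change of level, not the error of either level.

Carried over unchanged, this pair's difference would be off by 0.9 kcal/mol, outside the 0.7 kcal/mol allowed; at M06-2X/def2-TZVP as at ωB97M-V/def2-TZVP, the lower reaction energy belongs to the cyclopentyl member.

How often such an estimate holds was counted on some computed cases of the class; for further cases it may hold less often.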